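The question: for the step `Br[C:3]#[N+:6][O-:7].C[C:1](C)=[CH:8]c1ccncc1>>C[C:1]1(C)[C:3](Br)=[N:6][O:7][C@H:8]1c1ccncc1`, which bonds change, where does the transition state lie, and how high is the barrier?

The answer starts from the structures. In the first molecule, `Br[C:3]#[N+:6][O-:7]`, a bromine sits on C3, and C3 is joined by a triple bond to N6. N6 bears a formal positive charge and holds O7, which bears a formal negative charge. In the second molecule, `C[C:1](C)=[CH:8]c1ccncc1`, a double bond joins C1 and C8. C1 carries two methyl groups and no hydrogen, while C8 carries one hydrogen and a pyridine ring.

The product as drawn, `C[C:1]1(C)[C:3](Br)=[N:6][O:7][C@H:8]1c1ccncc1`, contains a five-membered ring made of C1, C3, N6, O7 and C8. The bromine stays on C3, the two methyl groups stay on C1, and the pyridine ring stays on C8. Two bonds form, C3-C1 and O7-C8. C1-C8 drops to a single bond, and C3-N6, drawn triple on the left, is drawn double on the right. C1 ends up with four carbon neighbours, and O7 ends up bonded to both N6 and C8, so oxygen and nitrogen stand side by side in the ring.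

The step drawn here, read from left to right, is a 1,3-dipolar cycloaddition of a nitrile oxide to an alkene.

For all energies in this answer, the level is B3LYP-D3(BJ)/def2-SVP in the gas phase, the energies are given in electronic energy and a barrier is counted from the complex of the two partners, unless something else is named. For the bonds, charges are IAO charges and bond orders are Wiberg bond orders in the IAO basis.

Where does the transition state lie? The transition state lies at 25% of the stretch of the path in which the bonds change. There the atoms to look at are C3 and C1, and O7 and C8. At 25% of the stretch of the path in which the bonds change, the electronic energy at B3LYP-D3(BJ)/def2-SVP in the gas phase is 14.4 kcal/mol above the complex of the two partners, with C3-C1 at 2.27 Å (bond order 0.26), O7-C8 at 2.42 Å (0.18).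

How high is the barrier? The climb comes out as a 14.4 kcal/mol barrier above the complex of the two partners, in electronic energy at B3LYP-D3(BJ)/def2-SVP in the gas phase. Beside it stands an 18.0 kcal/mol barrier above the complex of the two partners, in electronic energy at ωB97M-V/def2-TZVP//B3LYP-D3(BJ)/def2-SVP in the gas phase.

How far have the two forming bonds come at the transition state? The two forming bonds have made 23% of their change in bond order at the transition state, on average: by that measure (under 40% early, over 60% late) it is early; where it lies on the way, in per cent of the stretch, is another measure.

And where do C3-C1 and O7-C8 stand at the close of the stretch? At 99% of the stretch of the path in which the bonds change, the electronic energy at B3LYP-D3(BJ)/def2-SVP in the gas phase is 31.3 kcal/mol below the complex of the two partners, with C3-C1 at 1.56 Å (bond order 0.95), O7-C8 at 1.59 Å (0.84). Even so, the point at 99% of that stretch is not the path's end: its energy stands 9.7 kcal/mol above the minimum at the product end of the path. For the step as a whole, the calculation gives a reaction energy of -41.0 kcal/mol between the minima at the two ends of the path, in electronic energy at B3LYP-D3(BJ)/def2-SVP in the gas phase. With the geometries unchanged, a better level, ωB97M-V/def2-TZVP, gives this step a reaction energy of -51.8 kcal/mol.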